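The ring of atoms in which the bonds change is the thing to find in this drawing: `COC(=O)[N-:5]/[N+:6](C)=[N:2]/C.C[C:9]#[C:1]CC#N>>COC(=O)[N:5]1[N:6](C)[N:2](C)[C:9](C)=[C:1]1CC#N`. The step drawn here, read from left to right, is a 1,3-dipolar cycloaddition of an azimine to an alkyne.

Two molecules stand on the left. The azimine, `C/[N:2]=[N+:6](\C)[N-:5]C(=O)OC`, is an open chain of three nitrogens, N5, N6 and N2. N5 carries the formal negative charge and a methoxycarbonyl group. N6 carries the formal positive charge and a methyl group, and it is drawn with a double bond to N2, which bears a methyl group of its own. The partner, `C[C:9]#[C:1]CC#N`, is a nitrile with a carbon-carbon triple bond between C9 and C1. C9 bears a methyl group, and C1 bears a methylene that leads on to the cyano group.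

One molecule stands on the right: `COC(=O)[N:5]1[C:1](CC#N)=[C:9](C)[N:2](C)[N:6]1C`, with a ring of five atoms, three of them nitrogen and two of them carbon. Its formal charges are gone, and every ring nitrogen is drawn neutral. Two bonds form. N2-C9 is a new bond that joins the methyl-bearing nitrogen to the methyl-bearing carbon. N5-C1 is a new bond that joins the nitrogen with the methoxycarbonyl group to the carbon with the cyanomethyl arm. N2-N6 drops to a single bond. C9-C1 is a triple bond on the left and a double bond in the ring.

Throughout this class two molecules become one; the level is B3LYP-D3(BJ)/def2-SVP in the gas phase, for geometries and harmonic frequencies too; a reaction energy here is the product side's energy less the reactant side's, taken between the separate, relaxed molecules of the two sides. This step's reaction energy: -67.5 kcal/mol in electronic energy, -63.6 kcal/mol with zero-point energy; the correction is +3.9 kcal/mol. Joining two molecules into one turns part of their free motion into vibrations; each vibration holds zero-point energy even at absolute zero, and the product side carries more of that energy. Taking every class together, over 22,029 computed steps in which two molecules become one, none larger than 28 non-hydrogen atoms, the middle one of the corrections is +4.5 kcal/mol; four in five stay between +3.4 kcal/mol and +5.6 kcal/mol; so a step of no known class is estimated by its electronic reaction energy plus 4.5 kcal/mol, with 1.1 kcal/mol as the margin. That margin comes from the classes counted, most of them cycloadditions, and holds less often outside them. Counting this class alone, 413 steps give a median correction of +4.1 kcal/mol, four in five between +3.6 kcal/mol and +4.5 kcal/mol; the step told here stands inside that range. On a further step of the class the estimate of the reaction energy with zero-point energy is its electronic reaction energy plus 4.1 kcal/mol, give or take 0.5 kcal/mol, that range's farthest reach from its median; it is the correction's spread that the margin measures: how accurate the reaction energy is at this level is another matter. On this step the coarser rule gives -63.0 kcal/mol against -63.6 kcal/mol computed: 0.6 kcal/mol apart, inside the coarser rule's margin of 1.1 kcal/mol. The class's rule on this step: -67.5 kcal/mol plus 4.1 kcal/mol gives -63.4 kcal/mol, 0.2 kcal/mol from the computed -63.6 kcal/mol, inside the class's margin of 0.5 kcal/mol; of the two the class's rule lands nearer.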